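Start with the drawing. `CC[N+:9](=[CH2:7])[O-:6].FC(F)(F)OC[C:4]#[CH:1]>>CC[N:9]1[CH2:7][C:4](COC(F)(F)F)=[CH:1][O:6]1` On the left, C7 is a bare methylene end, doubly bonded to N9. N9 carries the ethyl group and the positive formal charge. O6 sits on N9 and carries the negative formal charge. So the two outer atoms of this unit are C7 and O6, with N9 between them. Now the other partner. C1 is the terminal alkyne carbon and carries one hydrogen. C4 is its neighbour, triply bonded to C1. C4 carries a methylene group, and that methylene is tied through an oxygen to the trifluoromethyl group.

Now I read the right side. Two bonds must form: C7-C4 and O6-C1. So the methylene end C7 goes onto C4, the carbon with the side chain. The oxygen O6 goes onto C1, the carbon with the hydrogen. That closes a ring of five atoms: N9, C7, C4, C1 and O6. C7-N9 drops to a single bond. C4-C1 is drawn triple on the left and double on the right. N9 keeps the ethyl group, C4 keeps its side chain, and C1 keeps its hydrogen.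

As drawn, from left to right, this step is a 1,3-dipolar cycloaddition of a nitrone to an alkyne.

Now I turn to the calculation and fix its terms. The setting, unless another is named: electronic energy, B3LYP-D3(BJ)/def2-SVP, the gas phase, with a barrier measured from the complex of the two partners. The charges are IAO charges and the bond orders are of Wiberg's kind, in the IAO basis. The path runs in one stage.

I take the atom pairs C7 and C4, O6 and C1, and follow them along the path. The point at 24% of the stretch of the path in which the bonds change has an electronic energy at B3LYP-D3(BJ)/def2-SVP in the gas phase of 10.0 kcal/mol above the complex of the two partners, with 2.48 Å for C7-C4 (bond order 0.14), 2.23 Å for O6-C1 (0.18).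

Where does the transition state lie? 41% of the stretch of the path in which the bonds change lies before the transition state. I commit to that place and ask for its height. The climb to it is a barrier that comes to 12.7 kcal/mol above the complex of the two partners, in electronic energy at B3LYP-D3(BJ)/def2-SVP in the gas phase. Beside it I set a barrier that comes to 15.6 kcal/mol above the complex of the two partners, in electronic energy at ωB97M-V/def2-TZVP//B3LYP-D3(BJ)/def2-SVP in the gas phase.

How far have the forming bonds come at that saddle point? Early or late is judged here by the bond orders: on average the two forming bonds have come 31% of their way at the transition state (early under 40%, late over 60%), which makes it early; the place on the way, in per cent of the stretch, is a second measure. Which of C7-C4 and O6-C1 has come further there? C7-C4 and O6-C1 are about equally far along at the transition state. And along the path, do C7-C4 and O6-C1 change together or one after the other? Along the path C7-C4 and O6-C1 change together. I want a mark for each bond. C7-C4 has made half of its change by 54% of the stretch of the path in which the bonds change, and O6-C1 has made half of its change by 57% of that stretch.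

I return to C7-C4 and O6-C1 once more. The point at 73% of the stretch of the path in which the bonds change has an electronic energy at B3LYP-D3(BJ)/def2-SVP in the gas phase of 6.5 kcal/mol below the complex of the two partners, with 1.84 Å for C7-C4 (bond order 0.77), 1.71 Å for O6-C1 (0.78). The path goes on beyond the point at 73% of that stretch: the energy there is still 39.2 kcal/mol above the minimum at the product end of the path. The step has a -45.7 kcal/mol reaction energy between the minima at the two ends of the path, in electronic energy at B3LYP-D3(BJ)/def2-SVP in the gas phase.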